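A: Start with what sits on the reacting atoms in the step as drawn: `C[C:9](=[CH2:4])/[CH:1]=[C:2](/c1ccccc1)[CH3:5]>>C[C:9]([CH3:4])=[CH:1][C:2](c1ccccc1)=[CH2:5]`. C2 carries the phenyl ring and the methyl group C5, and H5 is one of the hydrogens of that methyl group. C1 bears one hydrogen and links C2 to C9. C9 carries a second methyl group and the methylene end C4.

B: Where does H5 go?

A: From C5 to C4, along the chain C5, C2, C1, C9, C4. H5-C5 breaks. H5-C4 forms. C5-C2 rises to a double bond, C2-C1 drops to a single bond, C1-C9 rises to a double bond and C9-C4 drops to a single bond.

A: The step drawn here, read from left to right, is a [1,5]-sigmatropic hydrogen shift.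

B: The product then has a methylene end C5 on C2, beside the phenyl ring, and two methyl groups on C9, one of them C4. What is open?

A: How high is the barrier? How much energy lies between the reactant and the product? And how far do those numbers differ from level to level?

B: Where do the structures come from?

A: The saddle point and the minima on both sides were optimised at B3LYP-D3(BJ)/def2-SVP, and every other level here is a single point on those structures. The level is B3LYP-D3(BJ)/def2-SVP in the gas phase, the energies are given in electronic energy and a barrier is counted from the reactant at its lowest located minimum, unless something else is named.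

B: How high is the barrier at the level of the optimisation?

A: The calculation gives a barrier that comes to 32.2 kcal/mol above the reactant at its lowest located minimum, in electronic energy at B3LYP-D3(BJ)/def2-SVP in the gas phase. Beside it stands a reaction energy that comes to -0.8 kcal/mol between the reactant and the product, each at its lowest located minimum, in electronic energy at B3LYP-D3(BJ)/def2-SVP in the gas phase.

B: Take the dispersion term away. What is left at B3LYP/def2-SVP?

A: Stripped of the term, the single point supplies a barrier that comes to 32.6 kcal/mol above the reactant at its lowest located minimum, in electronic energy at B3LYP/def2-SVP//B3LYP-D3(BJ)/def2-SVP in the gas phase. Its counterpart for the two ends of the step is a reaction energy that comes to 0.3 kcal/mol between the reactant and the product, each at its lowest located minimum, in electronic energy at B3LYP/def2-SVP//B3LYP-D3(BJ)/def2-SVP in the gas phase. At B3LYP-D3(BJ)/def2-SVP, in electronic energy, the D3(BJ) dispersion term moves the barrier, counted from the reactant at its lowest located minimum, by 0.4 kcal/mol: the two values count as about the same.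

B: Now the basis set. What comes from B3LYP-D3(BJ)/def2-TZVP?

A: That single point yields a barrier that comes to 33.9 kcal/mol above the reactant at its lowest located minimum, in electronic energy at B3LYP-D3(BJ)/def2-TZVP//B3LYP-D3(BJ)/def2-SVP in the gas phase. For the two ends it yields a reaction energy that comes to -0.7 kcal/mol between the reactant and the product, each at its lowest located minimum, in electronic energy at B3LYP-D3(BJ)/def2-TZVP//B3LYP-D3(BJ)/def2-SVP in the gas phase. Set against B3LYP-D3(BJ)/def2-SVP, B3LYP-D3(BJ)/def2-TZVP//B3LYP-D3(BJ)/def2-SVP raises the barrier, counted from the reactant at its lowest located minimum, by 1.7 kcal/mol; both barriers are in electronic energy in the gas phase.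

B: Then another functional on the original basis set: what does PBE0-D3(BJ)/def2-SVP say?

A: Here the calculation assigns the step a barrier that comes to 30.5 kcal/mol above the reactant at its lowest located minimum, in electronic energy at PBE0-D3(BJ)/def2-SVP//B3LYP-D3(BJ)/def2-SVP in the gas phase. With it comes a reaction energy that comes to -0.8 kcal/mol between the reactant and the product, each at its lowest located minimum, in electronic energy at PBE0-D3(BJ)/def2-SVP//B3LYP-D3(BJ)/def2-SVP in the gas phase. Set against B3LYP-D3(BJ)/def2-SVP, PBE0-D3(BJ)/def2-SVP//B3LYP-D3(BJ)/def2-SVP lowers the barrier, counted from the reactant at its lowest located minimum, by 1.7 kcal/mol; both barriers are in electronic energy in the gas phase.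

B: And ωB97M-V/def2-TZVP, which differs in functional and basis set alike?

A: This last single point returns a barrier that comes to 36.8 kcal/mol above the reactant at its lowest located minimum, in electronic energy at ωB97M-V/def2-TZVP//B3LYP-D3(BJ)/def2-SVP in the gas phase. Next to it stands a reaction energy that comes to -0.6 kcal/mol between the reactant and the product, each at its lowest located minimum, in electronic energy at ωB97M-V/def2-TZVP//B3LYP-D3(BJ)/def2-SVP in the gas phase. Set against B3LYP-D3(BJ)/def2-SVP, ωB97M-V/def2-TZVP//B3LYP-D3(BJ)/def2-SVP raises the barrier, counted from the reactant at its lowest located minimum, by 4.6 kcal/mol; both barriers are in electronic energy in the gas phase.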